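What does this one step cost? I write it down: `c1ccc(F)c(c1F)Cc1nc(n[c:9](c1)[Cl:7])Nc1ccc(cc1)C#N.c1c[n-:3]nc1>>c1cc(ccc1Nc1n[c:9](-[n:3]2nccc2)cc(n1)Cc1c(F)cccc1F)C#N.[Cl-:7]`. The change drawn is an attack of an anion on an aromatic carbon that bears a halogen.

I read the labels. C9-N3 forms. C9-Cl7 breaks. I count two changing bonds and no others.

Now the surroundings. The substrate's central ring has six atoms, two of them nitrogen. C9 carries Cl7. One neighbour of C9 is a ring nitrogen, the other a ring carbon with one hydrogen. Elsewhere on that ring stand a methylene group bearing a difluorophenyl ring and an amine nitrogen bearing a phenyl ring with a cyano group. The pyrazolide is a five-membered ring with two adjacent nitrogens. The formal negative charge sits on N3.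

I have three questions open. How close is N3 to C9 at the transition state? Has C9-Cl7 stretched there? Which partner gives the electrons?

I need my terms fixed before I go on: GFN2-xTB yielded both the charges and the Wiberg bond orders.

I take the reactant side for the carbon-chlorine bond: it has C9-Cl7 of length 1.75 Å at the path's start. The saddle point has a C9-N3 separation of 2.05 Å and C9-Cl7 at 1.77 Å in the transition state. Its bond orders give me C9-N3 with a bond order of 0.35 and C9-Cl7 with a bond order of 0.91. In the product I find C9-N3 at 1.41 Å at the path's end.

That leaves the electrons. I look at each partner in turn. The pyrazolide has given up charge at the saddle point. The substrate has taken up charge at the transition state.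

Now I can return to my opening question, the cost. I fix the terms for energy: the scale is gas-phase electronic energy, from the complex of the two partners, where nothing else is named. The origin of geometries and energies is OrbMol v2 (a neural network potential).

For the step as drawn, the calculation returns a barrier that comes to 9.7 kcal/mol. A single initial conformer underlies the barrier.

One question remains: where does the step land? The computed answer is a reaction energy that comes to -43.6 kcal/mol from the first minimum to the last, the products lying together as one complex. The potential approximates ωB97M-V in def2-TZVPD. A shift fitted to DFT on steps of this kind lowered the energy of the saddle point by three tenths of a kcal/mol.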